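A: The forecaster had the drawn structures, the bonds that change, the level and the medium; it saw no number from the calculation. The step as drawn is `CC[c:6]1[n:4][n:1][n:3](-c2ccccc2)[n:2]1>>CC[C:6]#[N+:2][N-:3]c1ccccc1.[N:4]#[N:1]`.

B: What can be read off the drawing alone?

A: A five-membered ring of C6, N4, N1, N3 and N2. The ethyl group stands on C6 and the phenyl group on N3. C6-N4 and N3-N1 break, so N4 and N1 leave as dinitrogen, and C6, N2 and N3 remain joined in an open chain.

A: As drawn, from left to right, this step is a loss of dinitrogen from a 2,5-disubstituted tetrazole to a nitrile imine.

B: What did the forecaster make of the climb?

A: The forecaster reasoned that the barrier must pay for the ring's aromatic stabilisation and for two ring bonds. It expected that cost to fall due before dinitrogen and the nitrile imine could form. It thought that the phenyl group on N3 and the ethyl group on C6 would ease the climb.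

B: And the two ring bonds?

A: The forecaster judged N3-N1 to be the weaker bond. It expected phenyl conjugation at N3 to assist that cleavage. It concluded that N3-N1 should be stretched further at the transition state and that C6-N4 should trail it.

B: Where on the path did it place the transition state?

A: The forecaster argued that dinitrogen and the reorganised dipole would gain their stability only once the ring was largely opened. It reasoned that both ring bonds would have to stretch well beyond their reactant lengths before the path turned downhill. It concluded that the transition state should be late.

B: Now the calculation. What does the saddle point look like?

A: The optimised structure has a single imaginary frequency of 434i cm-1. The path has a single stage.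

B: What does that mode stretch?

A: C6-N4 makes up 88% of the stretching of the two breaking bonds in the imaginary mode, and N3-N1 makes up 12% of the stretching of the two breaking bonds in the imaginary mode.

B: Take the lengths one at a time, beginning with the carbon-nitrogen bond.

A: The intact ring has a C6-N4 distance of 1.36 Å at the reactant end of the path. The saddle point then shows a C6-N4 distance of 1.78 Å at the transition state. The forecast of 1.95 Å for C6-N4 is 0.17 Å longer than the calculated value.

B: The nitrogen-nitrogen bond?

A: Here the intact ring holds an N3-N1 distance of 1.33 Å at the reactant end of the path. The saddle point then shows an N3-N1 distance of 2.19 Å at the transition state. The forecast of 2.10 Å for N3-N1 is 0.09 Å shorter than the calculated value and counts as a hit.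

B: Lengths are one measure. How far have the bond orders come?

A: Charges are IAO charges and bond orders are Wiberg bond orders in the IAO basis, at B3LYP-D3(BJ)/def2-SVP. The two breaking bonds stand with C6-N4 with a bond order of 0.54 at the transition state and N3-N1 with a bond order of 0.30. Next come C6-N2 with a bond order of 1.89 and N1-N4 with a bond order of 2.52. C6-N4 has made 60% of its change in bond order, and N3-N1 has made 76% of its change in bond order. On average the two breaking bonds stand at 68% of their change in bond order.

B: And the sequence of the two?

A: Along the path C6-N4 lags behind N3-N1, with a synchronicity of 0.88 at the transition state.

B: Where on the path does that put the transition state?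

A: The blind forecast that the transition state would be late holds: the transition state is late.

B: That leaves the energy. What does the path cost?

A: Barriers are counted from the minimum at the reactant end of the path; unless something else is named they are given in electronic energy, in the gas phase, at ωB97M-V/def2-TZVP//B3LYP-D3(BJ)/def2-SVP. Across the whole step stands a 20.4 kcal/mol reaction energy in electronic energy between the minima at the two ends of the path at ωB97M-V/def2-TZVP//B3LYP-D3(BJ)/def2-SVP in the gas phase. The climb to the transition state comes out as a barrier in electronic energy above the minimum at the reactant end of the path at ωB97M-V/def2-TZVP//B3LYP-D3(BJ)/def2-SVP in the gas phase that comes to 46.5 kcal/mol. The blind forecast of 40.0 kcal/mol for the barrier in electronic energy above the minimum at the reactant end of the path at ωB97M-V/def2-TZVP//B3LYP-D3(BJ)/def2-SVP in the gas phase lies 6.5 kcal/mol under the calculated value.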